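Bonds to make and bonds to break: all of them can be read off the labels in `CCC/[C:1](C)=[S+:9]/[O-:7].COC(=O)[CH:6]=[CH2:4]>>CCC[C@@:1]1(C)[S:9][O:7][CH2:4][C@H:6]1C(=O)OC`. The step drawn here, read from left to right, is a 1,3-dipolar cycloaddition of a sulfine (a thiocarbonyl oxide) to an alkene. C1-C6 forms, and O7-C4 forms. C1-S9 drops to a single bond, and C6-C4 drops to a single bond.

Now the partners. The sulfine `CCC/[C:1](C)=[S+:9]/[O-:7]` has C1 doubly bonded to S9, and C1 carries a methyl group and a propyl group. S9 bears the formal positive charge and a single bond to O7, which bears the formal negative charge. Across the drawn double bond, O7 stands trans to the propyl group and on the same side as the methyl group.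

The alkene is methyl acrylate, `[CH2:4]=[CH:6]C(=O)OC`. C4 is its methylene end. C6 carries one hydrogen and the methyl ester group, and the atoms of that ester group are in none of the changing bonds.

The ends pair up like this as drawn: C1 of the sulfine meets the ester-bearing C6, and O7 meets the methylene C4. At the saddle point the reacting atoms C1, S9, O7, C4 and C6 form a ring of five atoms, and the shape is endo, with the ester carbonyl group s-trans to the reacting C6-C4 double bond.

The product `CCC[C@@:1]1(C)[S:9][O:7][CH2:4][C@H:6]1C(=O)OC` is a saturated five-membered ring with no formal charges. C1 is a stereocentre holding the methyl group, the propyl group, S9 and C6. C6 is a stereocentre holding its hydrogen and the ester group, and C4 links C6 to O7.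

Gas phase, electronic energies, barriers from the separated molecules; the geometries come from B3LYP-D3(BJ)/def2-SVP. +0.4 kcal/mol: by so much this step's barrier moves from M06-2X/def2-TZVP, 18.2 kcal/mol, to ωB97M-V/def2-TZVP, 18.6 kcal/mol. Over 423 steps of the class, computed alike, that change has a median of +0.3 kcal/mol; its middle eight tenths run from -0.3 kcal/mol to +0.8 kcal/mol: this step lies inside that span. Between M06-2X/def2-TZVP and ωB97M-V/def2-TZVP the class's median move is small, +0.3 kcal/mol: on a next step of this class computed alike it is the allowance that counts: 0.6 kcal/mol around the barrier at M06-2X/def2-TZVP with the median added, as in eight of ten or more of these steps. For this step too the sum came within the allowance: 18.5 kcal/mol, 0.1 kcal/mol from its barrier at ωB97M-V/def2-TZVP.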